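The groups on the reacting atoms can be read from `CC(=O)c1ccc([C@H:7]2[CH:1]=[CH:4][CH2:3][S@:9](=O)[O:2]2)cc1>>CC(=O)c1ccc(/[CH:7]=[CH:1]/[CH:4]=[CH2:3])cc1.O=[S:9]=[O:2]`. C7 bears a hydrogen and an aryl ring with a para acetyl group, and it is bonded to the ring oxygen O2. S9 is bonded to O2 and to the methylene carbon C3, and it holds a further oxygen outside the ring. C1 and C4 are the two ring carbons joined by the double bond.

As drawn, from left to right, this step is a retro-hetero-Diels-Alder loss of sulfur dioxide from a sultine to a diene.

What has to change? C3-S9 and C7-O2 break. C3-C4 and C1-C7 rise to double bonds, C4-C1 drops to a single bond, and O2-S9 rises to a double bond.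

What could the structures alone promise? The forecaster reasoned that both breaking bonds are weak ones. It reasoned that the aryl ring and its acetyl group should spread the character developing at C7, and that this would ease the climb. For the overall energy, the forecaster reasoned that two sigma bonds would be traded for two pi bonds, and it thought such a trade normally uphill. It expected the conjugated trans diene to recover some energy, but it concluded that the step would still be uphill.

How high is the climb? Unless something else is named, an energy here is an electronic energy at ωB97M-V/def2-TZVP on geometries from B3LYP-D3(BJ)/def2-SVP in the gas phase, and a barrier is counted from the reactant at its lowest located minimum. On that count the calculation finds a barrier of 21.3 kcal/mol in electronic energy above the reactant at its lowest located minimum at ωB97M-V/def2-TZVP//B3LYP-D3(BJ)/def2-SVP in the gas phase. The blind forecast of 23.0 kcal/mol for the barrier in electronic energy above the reactant at its lowest located minimum at ωB97M-V/def2-TZVP//B3LYP-D3(BJ)/def2-SVP in the gas phase was 1.7 kcal/mol too high, which counts as a hit.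

Does the starting point matter? The minimum at the reactant end of the path is a starting point of its own, and from it the calculation reaches a barrier of 21.4 kcal/mol in electronic energy above the minimum at the reactant end of the path at ωB97M-V/def2-TZVP//B3LYP-D3(BJ)/def2-SVP in the gas phase.

What do other levels make of the same geometries? The barrier in electronic energy above the reactant at its lowest located minimum in the gas phase, always with the saddle point and the minima on both sides as optimised at B3LYP-D3(BJ)/def2-SVP, comes to 15.6 kcal/mol at B3LYP-D3(BJ)/def2-SVP, 14.4 kcal/mol at B3LYP-D3(BJ)/6-31G(d), 25.1 kcal/mol at M06-2X/6-31G(d), 20.8 kcal/mol at PBE0-D3(BJ)/def2-SVP and 21.3 kcal/mol at ωB97M-V/def2-TZVP. Measured against the level of the geometries, going from B3LYP-D3(BJ)/def2-SVP to B3LYP-D3(BJ)/6-31G(d)//B3LYP-D3(BJ)/def2-SVP, in electronic energy in the gas phase, lowers the barrier, counted from the reactant at its lowest located minimum, by 1.3 kcal/mol. In the same comparison, going from B3LYP-D3(BJ)/def2-SVP to M06-2X/6-31G(d)//B3LYP-D3(BJ)/def2-SVP, in electronic energy in the gas phase, raises the barrier, counted from the reactant at its lowest located minimum, by 9.4 kcal/mol. Then, going from B3LYP-D3(BJ)/def2-SVP to PBE0-D3(BJ)/def2-SVP//B3LYP-D3(BJ)/def2-SVP, in electronic energy in the gas phase, raises the barrier, counted from the reactant at its lowest located minimum, by 5.1 kcal/mol.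

Where does the step lead? The path ends at a reaction energy of 4.6 kcal/mol in electronic energy between the minima at the two ends of the path at ωB97M-V/def2-TZVP//B3LYP-D3(BJ)/def2-SVP in the gas phase. The products stand at a reaction energy of 5.9 kcal/mol in electronic energy between the separate, relaxed molecules of the two sides at ωB97M-V/def2-TZVP//B3LYP-D3(BJ)/def2-SVP in the gas phase. The path also shows a reaction energy of 3.6 kcal/mol in electronic energy between the minima at the two ends of the path at B3LYP-D3(BJ)/def2-SVP in the gas phase. On the energy of the whole step, the blind forecast of 8.0 kcal/mol for the reaction energy in electronic energy between the separate, relaxed molecules of the two sides at ωB97M-V/def2-TZVP//B3LYP-D3(BJ)/def2-SVP in the gas phase was 2.1 kcal/mol too high.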